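`C[Se@@:1](=[O:6])[CH2:8][CH2:4]CCl`

Take H4-O6, H4-C4 and C8-Se1, the three bonds you have to make or break in `C[Se@@:1](=[O:6])[CH2:8][CH2:4]CCl>>C[Se:1][OH:6].ClC[CH:4]=[CH2:8]`. The step drawn here, read from left to right, is a selenoxide syn elimination.

What are you looking at on the left? The reactant is one open-chain molecule, `C[Se@@:1](=[O:6])[CH2:8][CH2:4]CCl`, built around a selenium centre, Se1. As drawn, Se1 carries three groups: a methyl group, the oxygen O6 on a double bond, and the methylene carbon C8. The drawing also gives Se1 a stereo mark. C8 is joined to a second carbon, C4, and H4 is one of the two hydrogens on C4. C4 also carries a chloromethyl group. The carbon and the chlorine of that group have no labels, and you will find them unchanged on the right.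

And what stands on the right? You get two molecules. The first is `C[Se:1][OH:6]`, which holds Se1 with its methyl group and with O6, and the former H4 now sits on O6. The second is `ClC[CH:4]=[CH2:8]`, a three-carbon alkene with C8 as its methylene end, C4 as the carbon beside it, and the chloromethyl group still on C4.

Now go through the changes one at a time. Where does H4 go? It starts on C4 and ends on O6. The H4-O6 bond forms, and the H4-C4 bond breaks. Where does C8 go? It parts from selenium: the C8-Se1 bond breaks. That leaves C4 and C8 with a new link between them, and C4-C8 rises to a double bond. Count them up: one bond forms, two break, one gains order, and Se1-O6 drops to a single bond, all in the same step.

What do the reacting atoms bear besides these bonds? Se1 keeps its methyl group and stays joined to O6, drawn with a double bond on the left and a single bond on the right. O6 has selenium as its only neighbour in the reactant. C8 carries two hydrogens on both sides of the arrow. C4 carries the chloromethyl group on both sides, with one hydrogen remaining once H4 has gone. The chlorine stands one carbon away from C4 and two carbons away from C8. Along the drawn bonds, the route from O6 to C4 runs through Se1 and C8.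

Counted from the minimum at the reactant end of the path, the energies are electronic, at B3LYP-D3(BJ)/def2-SVP in the gas phase; how far a bond has come is measured by the share made of its change in Wiberg bond order from end to end of the path. The barrier comes to 19.1 kcal/mol, the reaction energy to -2.6 kcal/mol. The saddle point in numbers: H4-O6 1.26 Å (bond order 0.43), H4-C4 1.35 Å (bond order 0.45) and C8-Se1 2.43 Å (bond order 0.50). 48%: so far, on the mean, the three forming and breaking bonds have come at the saddle point; over 35 steps of the class, computed alike, the median is 46%, and the middle eight tenths run from 44% to 48%: this step lies at the upper edge of that span, within a point of its end. Up to a reaction energy of -6.7 kcal/mol, their median, these steps make up the more downhill half, with saddle points at a median of 46%; the other half at 47%: within a point of each other: in this class the two halves do not part; this step is of the less downhill half. Three classes computed alike, in the order of their median reaction energies, each with that median and with the median of how far the bonds have come at its saddle points: 83 steps of the kind an addition of a singlet carbene to an alkyne (a cyclopropene forms): -66.5 kcal/mol, 25%; this step's own class, 35 steps: -6.7 kcal/mol, 46%; 329 steps of the kind a four-electron ring opening of a 1-azetine: -6.0 kcal/mol, 47%. Eight of ten or more of the steps of this step's class keep within 2 points of its median; allow for as much on a next step of the class.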